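Look at the structure with me, `CC(C)(C)[C:7]([CH2:3][O:9][CH:1]=[CH2:4])=[CH2:8]`, and start where the forecaster started. The forecaster thought at once of a shift in which an allyl half and a vinyl ether half trade their connections through a ring of six reacting atoms. You can read the bookkeeping off the drawing yourself. C3 is bonded to O9, and O9 carries the vinyl group made of C1 and C4. On the other side C3 is bonded to C7, which carries the tert-butyl group and the methylene end C8. In the product, `CC(C)(C)[C:7](=[CH2:3])[CH2:8][CH2:4][CH:1]=[O:9]`, C4-C8 is a new bond and O9-C3 is lost. C1-O9 rises to a double bond, and C3-C7 rises to a double bond as well. C4-C1 drops to a single bond, and C7-C8 drops to a single bond. The path studied here is the one whose six reacting atoms take the boat shape.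

What did the forecaster make of the tert-butyl group? The forecaster reasoned that this group stands on C7, an atom of neither the forming nor the breaking bond, so it should exert little direct electronic pull. It would add some cost in the boat, the forecaster thought, yet not a decisive one.

How long would the two critical bonds be at the saddle point? The forecaster expected O9-C3 to be stretched beyond its normal length but still interacting. The forecaster expected C4-C8 to be the longer of the two, because it pictured the boat as a more spread arrangement than a chair.

Where along the path would the saddle point lie? The forecaster reasoned that exchanging a carbon-oxygen single bond and a carbon-carbon double bond for a carbon-oxygen double bond and a carbon-carbon single bond should release much energy, and that this should keep the transition state from lying late. The forecaster judged bond making and bond breaking to be roughly balanced, so it guessed a central position.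

And the barrier? The forecaster argued that a boat should cost more than the corresponding chair, and it guessed the height from that.

Now turn to the optimised structures, geometry first. Take the breaking bond, which starts from an O9-C3 distance of 1.42 Å at the reactant end of the path. At the saddle point you find an O9-C3 distance of 1.99 Å at the transition state. On this bond, the forecast of 2.02 Å for O9-C3 was 0.03 Å too long, which counts as a hit. What about the forming bond? The calculation gives a C4-C8 distance of 2.43 Å, on its way to a C4-C8 distance of 1.55 Å at the product end of the path. The blind forecast of 2.28 Å for C4-C8 at the transition state was 0.15 Å too short, which counts as a hit.

Lengths are one way to see how far a bond has come; bond orders are another. A word on definitions before you use them: charges are IAO charges and bond orders are Wiberg bond orders in the IAO basis, at B3LYP-D3(BJ)/def2-SVP. The saddle point shows a bond order of 0.38 for O9-C3 at the transition state and a bond order of 0.29 for C4-C8. Set against the two ends of the path, O9-C3 has covered 59% of the way to its product bond order, while C4-C8 has covered 30% of the way to its product bond order. By this measure bond breaking runs ahead of bond making, whereas the forecaster had judged the two to be roughly balanced. The four bonds that only change their order stand in between single and double: you have a bond order of 1.42 for C1-O9 and a bond order of 1.39 for C3-C7, and beside them a bond order of 1.52 for C4-C1 and a bond order of 1.51 for C7-C8. How do the forming and the breaking bond look as a pair? Here on average the two forming and breaking bonds stand at 45% of their change in bond order. Regarding the place of the saddle point on the path, the blind forecast that the transition state would be central holds: this is a central transition state.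

That leaves the energies, and you need the convention before any of them: unless something else is named, an energy here is a free energy (harmonic, 1 atm) at ωB97M-V/def2-TZVP on geometries from B3LYP-D3(BJ)/def2-SVP in the gas phase, and a barrier is counted from the reactant at its lowest located minimum. For the whole step the computed structures yield a reaction energy in free energy (harmonic, 1 atm) between the separate, relaxed molecules of the two sides at ωB97M-V/def2-TZVP//B3LYP-D3(BJ)/def2-SVP in the gas phase that comes to -18.2 kcal/mol. How high is the climb through the boat? It comes out as a barrier of 37.0 kcal/mol in free energy (harmonic, 1 atm) above the reactant at its lowest located minimum at ωB97M-V/def2-TZVP//B3LYP-D3(BJ)/def2-SVP in the gas phase. For that height, the blind forecast of 37.5 kcal/mol for the barrier in free energy (harmonic, 1 atm) above the reactant at its lowest located minimum at ωB97M-V/def2-TZVP//B3LYP-D3(BJ)/def2-SVP in the gas phase was 0.5 kcal/mol too high, which counts as a hit.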